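A: Here is the step: `[Rh+2:4]<-1<-2<-3<-4([O:2]C(=[O:5])C(C)(C)C)(<-[c]5(C)[c]4([c]3([c-]2([c]51C)C)C)C)<-[n:6]1c(-c2cccc[cH:3]2)cc(cn1)-c1c(scc1)C(OC)=O>>[Rh+2:4]<-1<-2<-3<-45(<-[O:2]=C(C(C)(C)C)[OH:5])(<-[n:6]6ncc(cc6-c6[c:3]5cccc6)-c5ccsc5C(=O)OC)<-[c]5([c]4(C)[c-]1(C)[c]3([c]25C)C)C` By the drawing, Rh4-C3 and H3-O5 form, and C3-H3 breaks.

B: The step is a carbon-hydrogen cleavage at rhodium in which a bound carboxylate takes the hydrogen.

A: What sits on the metal before anything moves?

B: At the start Rh4 carries pentamethylcyclopentadienyl and pivalate. N6 belongs to a pyridazine ring and also lends its electrons to Rh4. The ring carbon beside N6 carries a phenyl ring, and C3 is an ortho carbon of that phenyl ring, with H3 on it. A thiophene ring with a methyl ester hangs from the far side of the pyridazine, away from the metal.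

A: And the carboxylate?

B: O2 and O5 stand on the same carbon, and a tert-butyl group sits on that carbon too. O2 holds Rh4, and O5 is double-bonded to the carbon.

A: Where do the figures for this step come from?

B: Both energies and geometries were taken from a neural network potential named OrbMol v2.

A: The drawing leaves some things open. Does C3 stand clear of the metal at the start?

B: At the start C3 touches Rh4, although the drawing gives no bond.

A: Which form of the carboxylate serves as the start?

B: The start is the form with one carboxylate arm free, and the cost of getting there from the chelate is not counted.

A: What charge does the complex carry?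

B: The system bears a single positive charge in all, with no counterion.

A: How does the carbon reach the metal?

B: Before the step Rh4-C3 is 2.61 Å, at the transition state 2.23 Å, after the step 2.05 Å. C3-H3 is 1.09 Å before the step and 1.32 Å at the saddle.

A: And how far has the hydrogen travelled toward O5?

B: At the transition state H3-O5 is 1.34 Å, after the step 0.98 Å. At the transition state the angle C3-H3-O5 comes to 162°.

A: How is the saddle point arranged around the metal?

B: At the saddle point the angle O2-Rh4-C3 comes to 101°. The angle N6-Rh4-C3 runs from 77° at the saddle to 78° after the step.

A: Does the carboxylate loosen its hold on Rh4 along the way?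

B: Rh4-O2 goes from 2.04 Å before the step to 2.09 Å in the transition structure and to 2.17 Å after the step. In the final drawing O5 carries the former H3 and is single-bonded to the carbon, O2 is double-bonded to the carbon, and a ring runs through Rh4, N6 and C3.

A: What about the energies?

B: OrbMol v2 was fitted to ωB97M-V/def2-TZVPD; a small network taught at this level on like steps corrected the electronic energies.

A: On what footing do they stand?

B: Numbers mean gas-phase electronic energy, measured from the starting minimum. The step passes through a saddle point 7.0 kcal/mol above the start. The barrier belongs to a single starting conformer.

A: Where does the final form lie?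

B: Counted from the start, the final form is 9.8 kcal/mol lower. The profile also carries a return barrier of 16.8 kcal/mol.

A: What else belongs to this scale?

B: Electronic energies include no zero-point energy, while a hydrogen moves in this step.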